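Which bonds have to be made and which broken in this step, `Fc1c(F)c(F)c([C:8]([CH:1]=[C:6]=[O:2])=[O:3])c(F)c1F.[CH:9]#[CH:4]>>Fc1c(F)c(F)c(-[c:8]2[cH:1][c:6](=[O:2])[cH:4][cH:9][o:3]2)c(F)c1F`?

As drawn, from left to right, this step is a [4+2] cycloaddition of an alpha-oxoketene with an alkyne to a 4H-pyran-4-one.

Good question, and the drawing answers it. Two bonds form: O3-C9 joins the ketone oxygen to one acetylene carbon, and C6-C4 joins the ketene carbon to the other. No pair of atoms bonded on the left stands unbonded on the right, so no bond has to be broken outright.

Now take each molecule in turn. On the left stand two. One is the alpha-oxoketene, an open chain: C6 carries O2 by a double bond and C1 by a double bond, and C1 is singly bonded to the ketone carbon C8, which carries O3 by a double bond. C8 also bears a pentafluorophenyl ring, attached through one ring carbon, with a fluorine on each of the other five. C1 carries one hydrogen and C6 carries none. The other molecule is acetylene, with C9 and C4 joined by a triple bond and one hydrogen on each carbon.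

On the right stands one molecule, a six-membered ring with one oxygen in it. In this ring O3 is bonded to C8 and to C9, C8 to C1, C1 to C6, C6 to C4, and C4 to C9. C6 carries O2 outside the ring by a double bond, and C8 bears the pentafluorophenyl ring. C8-C1 rises to a double bond. O3-C8 drops to a single bond, and so does C1-C6. The triple bond C9-C4 drops to a double bond.

The energies are electronic, in the gas phase; one set of geometries, optimised at B3LYP-D3(BJ)/def2-SVP, serves both levels; each reaction energy is taken between the separate, relaxed molecules of the two sides. The reaction energy of this step is -64.6 kcal/mol at B3LYP-D3(BJ)/def2-SVP, -57.7 kcal/mol at ωB97M-V/def2-TZVP: the reaction energy shifts by +6.9 kcal/mol. In this class, with 277 steps counted, the median shift is +6.0 kcal/mol, with eight of ten between +4.5 kcal/mol and +7.2 kcal/mol; this step is among those counted and lies inside that span. For a further step in this class, add 6.0 kcal/mol to the value at B3LYP-D3(BJ)/def2-SVP, and the result estimates that step's reaction energy at ωB97M-V/def2-TZVP, allowing 1.5 kcal/mol, that span's farthest reach from its median; it is the shift's spread that the margin measures: how near either level comes to the true value is another matter. For this step the rule yields -64.6 kcal/mol plus 6.0 kcal/mol, that is -58.6 kcal/mol; the calculation at ωB97M-V/def2-TZVP has -57.7 kcal/mol, 0.9 kcal/mol away, inside the margin.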